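The reaction `N#CC[N:5]=[N+:6]=[N-:1].C[C:9]#[C:4]c1cccnc1>>C[c:9]1[n:5](CC#N)[n:6][n:1][c:4]1-c1cccnc1` demands two new bonds, N5-C9 and N1-C4. No bond is drawn as breaking. In the azide `N#CC[N:5]=[N+:6]=[N-:1]`, N5 carries the cyanomethyl group and N1 is the terminal nitrogen; N6 stands between them, with a formal positive charge, while N1 has a formal negative charge. In the alkyne `C[C:9]#[C:4]c1cccnc1`, the triple bond C9-C4 has a methyl group on C9 and a pyridine ring on C4. In the product `C[c:9]1[c:4](-c2cccnc2)[n:1][n:6][n:5]1CC#N`, the five atoms C9, N5, N6, N1 and C4 form a five-membered ring, C9-C4 is a bond of that ring, and the formal charges are gone. The methyl group and the cyanomethyl group end on neighbouring ring atoms, and the pyridine ring stands on C4, next to N1. The step drawn here, read from left to right, is a 1,3-dipolar cycloaddition of an azide to an alkyne.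

The saddle point and the minima on both sides were optimised at B3LYP-D3(BJ)/def2-SVP, and every other level used here is a single point on those geometries. How high is the barrier to this ring closure at the level of the optimisation? What do the other levels give for this one saddle point, and how far do their numbers differ from that starting value?

The setting, unless another is named: electronic energy, B3LYP-D3(BJ)/def2-SVP, the gas phase, with a barrier measured from the separated molecules. The optimisation level itself yields a barrier that comes to 14.6 kcal/mol in electronic energy above the separated molecules at B3LYP-D3(BJ)/def2-SVP in the gas phase. Next in the series stands a barrier that comes to 21.8 kcal/mol in electronic energy above the separated molecules at B3LYP/def2-SVP//B3LYP-D3(BJ)/def2-SVP in the gas phase. With the basis set held, a change of functional brings a barrier that comes to 18.8 kcal/mol in electronic energy above the separated molecules at ωB97X-D/def2-SVP//B3LYP-D3(BJ)/def2-SVP in the gas phase. Two other basis sets for that functional bring a barrier that comes to 22.7 kcal/mol in electronic energy above the separated molecules at ωB97X-D/def2-TZVP//B3LYP-D3(BJ)/def2-SVP in the gas phase and a barrier that comes to 20.1 kcal/mol in electronic energy above the separated molecules at ωB97X-D/6-311+G(d,p)//B3LYP-D3(BJ)/def2-SVP in the gas phase. The series closes with a barrier that comes to 20.3 kcal/mol in electronic energy above the separated molecules at ωB97M-V/def2-TZVP//B3LYP-D3(BJ)/def2-SVP in the gas phase.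

What of the whole step, from the two starting molecules to the ring? The optimisation level yields a reaction energy of -72.9 kcal/mol in electronic energy between the separate, relaxed molecules of the two sides at B3LYP-D3(BJ)/def2-SVP in the gas phase. Next stands a reaction energy of -64.8 kcal/mol in electronic energy between the separate, relaxed molecules of the two sides at B3LYP/def2-SVP//B3LYP-D3(BJ)/def2-SVP in the gas phase. The series continues with a reaction energy of -80.0 kcal/mol in electronic energy between the separate, relaxed molecules of the two sides at ωB97X-D/def2-SVP//B3LYP-D3(BJ)/def2-SVP in the gas phase and a reaction energy of -71.8 kcal/mol in electronic energy between the separate, relaxed molecules of the two sides at ωB97X-D/def2-TZVP//B3LYP-D3(BJ)/def2-SVP in the gas phase. It closes with a reaction energy of -74.6 kcal/mol in electronic energy between the separate, relaxed molecules of the two sides at ωB97X-D/6-311+G(d,p)//B3LYP-D3(BJ)/def2-SVP in the gas phase and a reaction energy of -73.2 kcal/mol in electronic energy between the separate, relaxed molecules of the two sides at ωB97M-V/def2-TZVP//B3LYP-D3(BJ)/def2-SVP in the gas phase.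

Now the barriers again, each set against the level of the optimisation, in the order used above. The dispersion term comes at the head of the list. At B3LYP-D3(BJ)/def2-SVP, in electronic energy, the D3(BJ) dispersion term lowers the barrier, counted from the separated molecules, by 7.2 kcal/mol. For the change of functional on the basis set of the optimisation, set against B3LYP-D3(BJ)/def2-SVP, ωB97X-D/def2-SVP//B3LYP-D3(BJ)/def2-SVP raises the barrier, counted from the separated molecules, by 4.2 kcal/mol; both barriers are in electronic energy in the gas phase. With the second basis set, set against B3LYP-D3(BJ)/def2-SVP, ωB97X-D/def2-TZVP//B3LYP-D3(BJ)/def2-SVP raises the barrier, counted from the separated molecules, by 8.1 kcal/mol; both barriers are in electronic energy in the gas phase. With the third, set against B3LYP-D3(BJ)/def2-SVP, ωB97X-D/6-311+G(d,p)//B3LYP-D3(BJ)/def2-SVP raises the barrier, counted from the separated molecules, by 5.5 kcal/mol; both barriers are in electronic energy in the gas phase. Finally, set against B3LYP-D3(BJ)/def2-SVP, ωB97M-V/def2-TZVP//B3LYP-D3(BJ)/def2-SVP raises the barrier, counted from the separated molecules, by 5.7 kcal/mol; both barriers are in electronic energy in the gas phase.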